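I start with the groups. In `CC/[CH:5]=[N+:4](/C)[O-:2]`, C5 carries an ethyl group and a hydrogen. N4, next to it, carries a methyl group and O2, with a positive formal charge on N4 and a negative formal charge on O2. In `C[C:7](C)=[CH:8]C(F)F`, C7 carries two methyl groups and no hydrogen. C8 carries one hydrogen and the difluoromethyl group. The step as drawn is `CC/[CH:5]=[N+:4](/C)[O-:2].C[C:7](C)=[CH:8]C(F)F>>CC[C@H:5]1[N:4](C)[O:2][C@H:8](C(F)F)[C:7]1(C)C`.

As drawn, from left to right, this step is a 1,3-dipolar cycloaddition of a nitrone to an alkene.

Now the bonds, and one term: bond orders are Wiberg bond orders in the IAO basis. Two bonds form: C5-C7 and O2-C8. C5 joins the carbon with the two methyl groups. O2 joins the carbon with the difluoromethyl group. C5-N4 drops to a single bond. C7-C8 drops to a single bond. I walk round the drawn product, `CC[C@H:5]1[N:4](C)[O:2][C@H:8](C(F)F)[C:7]1(C)C`: C5, N4, O2, C8, C7, and back to C5. That is a ring of five atoms. The ethyl group stays on C5, the methyl group stays on N4, the two methyl groups stay on C7, and the difluoromethyl group stays on C8. I note the shape of the computed transition state as well: it is endo, with difluoromethyl as the reference group.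

Energies come next, and I fix their terms: energies are given in electronic energy at B3LYP-D3(BJ)/def2-SVP in the gas phase and a barrier is counted from the complex of the two partners, unless something else is named.

I follow the path from the reactant end. I look at C5-C7 and O2-C8 now. In the calculation, at 2% of the stretch of the path in which the bonds change, the electronic energy at B3LYP-D3(BJ)/def2-SVP in the gas phase is 9.2 kcal/mol above the complex of the two partners, with C5-C7 at 2.76 Å (bond order 0.05), O2-C8 at 2.56 Å (0.06).

How high is the transition state? The climb comes out as a 21.4 kcal/mol barrier in electronic energy above the complex of the two partners at B3LYP-D3(BJ)/def2-SVP in the gas phase, and beside it stands a 25.1 kcal/mol barrier in electronic energy above the complex of the two partners at ωB97M-V/def2-TZVP//B3LYP-D3(BJ)/def2-SVP in the gas phase.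

Where on the path does the transition state lie? In the calculation, 52% of the stretch of the path in which the bonds change lies before the transition state.

Is it early, central or late by bond order? At the transition state the two forming bonds stand, on average, at 41% of their change in bond order; under 40% counts as early and over 60% as late, so it is central; the per cent of the stretch measures something else, the place on the way.

I commit to one plain statement on the shape of the profile. The path has a single stage.

I go on along the path and look again at C5-C7 and O2-C8. In the computed path, at 74% of the stretch of the path in which the bonds change, the electronic energy at B3LYP-D3(BJ)/def2-SVP in the gas phase is 14.6 kcal/mol above the complex of the two partners, with C5-C7 at 1.88 Å (bond order 0.73), O2-C8 at 1.87 Å (0.63).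

The path goes on beyond the point at 74% of that stretch: the energy there is still 29.7 kcal/mol above the minimum at the product end of the path. The step has a -15.1 kcal/mol reaction energy in electronic energy between the minima at the two ends of the path at B3LYP-D3(BJ)/def2-SVP in the gas phase.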